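`Clc1ccccc1[C:5]([CH:2]=[C:7]=[O:3])=[O:4].C[C:1]#[CH:9]`

The bonds to be made are O4-C1 and C7-C9, and the reaction as drawn carries them: `Clc1ccccc1[C:5]([CH:2]=[C:7]=[O:3])=[O:4].C[C:1]#[CH:9]>>C[c:1]1[o:4][c:5](-c2ccccc2Cl)[cH:2][c:7](=[O:3])[cH:9]1`.

The step drawn here, read from left to right, is a [4+2] cycloaddition of an alpha-oxoketene with an alkyne to a 4H-pyran-4-one.

What are the molecules on the left? The alpha-oxoketene `[O:3]=[C:7]=[CH:2][C:5](=[O:4])c1ccccc1Cl` is a chain of O4, C5, C2, C7 and O3. C5 is a ketone carbon, double-bonded to O4; C2 bears one hydrogen; C7 is the central ketene carbon, double-bonded to both C2 and O3. C5 also carries a phenyl ring with a chlorine on the ring carbon next to the point of attachment. The alkyne `[CH:9]#[C:1]C` is propyne: C1 bears the methyl group, C9 bears a hydrogen, and the two share a triple bond.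

What stands on the right? The product `C[c:1]1[cH:9][c:7](=[O:3])[cH:2][c:5](-c2ccccc2Cl)[o:4]1` is one molecule, built on a six-membered ring of O4, C1, C9, C7, C2 and C5. O4 is the ring oxygen, and C7 is the ring's carbonyl carbon, with O3 outside the ring.

Which end of the alkyne meets which end of the alpha-oxoketene? O4 binds C1, the carbon with the methyl group, and C7 binds C9, the carbon with the hydrogen. The methyl group on C1 and the chlorinated phenyl ring on C5 flank O4.

Which bonds are gone, and what becomes of the others? The drawing marks no bond as broken. O4-C5 drops to a single bond, C2-C7 drops to a single bond, and C5-C2 rises to a double bond. C1-C9, triple in the alkyne, is double in the ring.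

The energies are electronic, in the gas phase; a reaction energy is the difference between the separate, relaxed molecules of the two sides; both levels are run on one set of geometries, from B3LYP-D3(BJ)/def2-SVP.

This step's reaction energy reads -63.3 kcal/mol at B3LYP-D3(BJ)/def2-SVP and -58.5 kcal/mol at ωB97M-V/def2-TZVP; that is a shift of +4.8 kcal/mol.

Among the 277 steps counted for this class, the same change of level shifts the reaction energy by +6.0 kcal/mol in the median, by +4.5 kcal/mol to +7.2 kcal/mol in eight of ten; among those counted, this step lies inside that span.

For a further step in this class, add 6.0 kcal/mol to its reaction energy at B3LYP-D3(BJ)/def2-SVP to estimate the one at ωB97M-V/def2-TZVP; the margin is 1.5 kcal/mol, as far as that span reaches from the median; that margin is on the change of level alone.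

On this step: -63.3 kcal/mol plus 6.0 kcal/mol gives -57.3 kcal/mol; the value computed at ωB97M-V/def2-TZVP is -58.5 kcal/mol, 1.2 kcal/mol away, inside the margin.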